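The reaction as drawn is `C/C=C\[NH:5][O:9][CH3:8]>>C/C=C\[N@@H+:5]([O-:9])[CH3:8]`. On the reactant side, N5 carries one hydrogen and a propenyl group, and O9 links N5 to the methyl carbon C8. The steps classed with this one are steps that start from one molecule, taken from two public data sets and computed anew; they share one pattern of bonds with it: a carbon-nitrogen bond forms and a carbon-oxygen bond breaks. The class takes in which changing bonds share an atom and leaves out all else in a structure; in size the members go up to 10 non-hydrogen atoms.

The reactant is a neutral open chain of six non-hydrogen atoms, with no formal charge on any atom. N5 stands directly on an alkene carbon of the propenyl group, and the double bond is drawn with N5 and the terminal methyl group on the same side. O9 has two neighbours, N5 and C8, and C8 bears three hydrogens and no other heavy atom. C8 is the atom shared by the two changing bonds: C8-O9 breaks and C8-N5 forms, which carries the methyl group from O9 to the adjacent N5. In the product, N5 bears the methyl group C8 as its new substituent and a formal positive charge, while O9, now bonded to N5 alone, bears a formal negative charge. The four substituents on N5 are all different, and the product is drawn with a defined configuration at that centre.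

Geometries from B3LYP-D3(BJ)/def2-SVP; on them electronic energies in the gas phase, barriers from the minimum at the reactant end of the path. -2.2 kcal/mol: by so much this step's barrier moves from M06-2X/def2-TZVP, 77.1 kcal/mol, to ωB97M-V/def2-TZVP, 74.9 kcal/mol. For that change the class's median is -2.3 kcal/mol over 120 steps computed alike; eight of ten lie between -3.1 kcal/mol and -0.2 kcal/mol; this step lies inside that span. In eight of ten or more of these steps the class's median, added to the barrier at M06-2X/def2-TZVP, gave the barrier at ωB97M-V/def2-TZVP to within 2.1 kcal/mol: on a next step of the class computed alike allow for that much. This step's own barriers, 77.1 kcal/mol at M06-2X/def2-TZVP and 74.9 kcal/mol at ωB97M-V/def2-TZVP, differ by 2.2 kcal/mol; once the median is added the distance is 0.1 kcal/mol (the sum: 74.8 kcal/mol): within the allowance. The 120 steps counted include this step.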